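`[BH3-:9][NH3+:3].FC(F)[C:7](c1ccco1)=[O:4]>>[BH2:9][NH2:3].FC(F)[C@@H:7](c1ccco1)[OH:4]`

`[BH3-:9][NH3+:3].FC(F)[C:7](c1ccccc1Cl)=[O:4]>>[BH2:9][NH2:3].FC(F)[C@H:7](c1ccccc1Cl)[OH:4]`

The pair shown is made of two reactions of a single class: from left to right as drawn, a transfer of two hydrogens from an amine borane to a carbonyl group each time.

One swap separates the two drawings: the group on C7 is a 2-furyl ring in the 2-furyl member and a 2-chlorophenyl ring in the 2-chlorophenyl member. Left-hand side, both members: the amine borane, with a formal minus charge on B9 and a formal plus charge on N3, B9 carrying H9 and N3 carrying H3. Beside it stands the ketone, with C7 double-bonded to O4 and also bearing the difluoromethyl group and the swapped group. Right-hand side, both members: an uncharged boron-nitrogen molecule and an alcohol, which has the former H9 on C7 and the former H3 on O4. New on the right: H9-C7 and H3-O4. Gone from the left: B9-H9 and H3-N3. C7-O4 drops to a single bond. The swapped group is bonded directly to C7 on both sides, so it sits on an atom whose bonds change. In the 2-furyl member, C7 is attached to a five-membered ring at the carbon next to the ring oxygen. In the 2-chlorophenyl member, C7 is attached to a six-membered carbon ring at the carbon next to the one bearing chlorine.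

Structures are not part of the comparison: reactants and products are those of B3LYP-D3(BJ)/def2-SVP, and so are the harmonic frequencies; what is compared throughout is the reaction energy at B3LYP-D3(BJ)/def2-SVP in the gas phase; a reaction energy is, for both members, the difference between the separate, relaxed molecules of the two sides, left-hand side subtracted from right-hand side; lower means more negative or less positive, and a lower member is named only where the two differ by more than 1.0 kcal/mol; the zero-point-corrected energy of a molecule is its electronic energy together with what its harmonic vibrations hold at absolute zero.

In electronic energy the reaction energy of the 2-furyl member is -21.3 kcal/mol and that of the 2-chlorophenyl member -27.6 kcal/mol, so that the 2-chlorophenyl member lies 6.3 kcal/mol lower.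

In the zero-point-corrected energy, -20.1 kcal/mol is computed as the reaction energy of the 2-furyl member, -26.2 kcal/mol as that of the 2-chlorophenyl member; the two differ by 6.1 kcal/mol, with the 2-chlorophenyl member the lower.

The difference, the 2-chlorophenyl member's reaction energy less the 2-furyl member's, is itself a reaction energy: that of a formal exchange, the 2-chlorophenyl member's reaction run forwards and the 2-furyl member's run backwards.

From electronic energy to the zero-point-corrected energy, +1.2 kcal/mol is the shift of the 2-furyl member's reaction energy and +1.4 kcal/mol that of the 2-chlorophenyl member's; the difference reads -6.3 kcal/mol in electronic energy and -6.1 kcal/mol in the zero-point-corrected energy and so changes by 0.2 kcal/mol.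

From 249 reactions of this class 271 pairs were formed and counted: signs aside, the median is 1.5 kcal/mol for a reaction energy's shift and 0.2 kcal/mol for a difference's change, and 0.4 kcal/mol bounds the change in eight pairs out of ten; for the 198 pairs that can be ranked in electronic energy, the ranking in the zero-point-corrected energy is the same in 186, reversed in none and too close to call in 12; that count includes this pair.

If the pair is a new one of this class, carry the difference in electronic energy over unchanged; eight times out of ten the difference in the zero-point-corrected energy lies within 0.4 kcal/mol of that; the lower member stays the lower in 186 of 198 pairs that can be ranked; single reaction energies are shifted at least twice as much, 1.5 kcal/mol against 0.2 kcal/mol in the median; the counts compare one setting with the other and give no verdict on the harmonic treatment.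

In this pair the difference changes by 0.2 kcal/mol, within the rule's 0.4 kcal/mol; and the 2-chlorophenyl member keeps the lower reaction energy from electronic energy to the zero-point-corrected energy.

How often such an estimate holds was counted on some computed cases of the class; for further cases it may hold less often.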